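Note to self, the step in question: `CC1(C(F)(F)F)CC[C:6](=[O+:3][O-:8])CC1>>CC1(C(F)(F)F)CC[C:6]2(CC1)[O:3][O:8]2`. Reading the left side: a six-membered carbon ring, one of whose carbons carries both a methyl group and a trifluoromethyl group. Directly across that ring stands C6. Its neighbours are two ring methylene groups and O3, drawn with a double bond. O3 bears the formal plus charge, and O8, at the end of the chain, bears the formal minus charge. On the right side C6 is bonded to both oxygens, and O3 and O8 are still bonded to each other. C6-O8 forms, and C6-O3 drops to a single bond. The new small ring has three members. The methyl and trifluoromethyl groups are drawn alike on both sides.

The step drawn here, read from left to right, is a closure of a carbonyl oxide to a dioxirane.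

Open questions: how high is the saddle point on the way from left to right, how much energy does the closure release, and how far do those numbers differ from level to level? The saddle point and the minima on both sides were optimised at B3LYP-D3(BJ)/def2-SVP, and every other level here is a single point on those geometries.

Unless the sentence names something else, read every energy as electronic energy at B3LYP-D3(BJ)/def2-SVP in the gas phase and every barrier as measured from the reactant at its lowest located minimum. Start with the geometry's own level, where the calculation has a barrier of 22.6 kcal/mol in electronic energy above the reactant at its lowest located minimum at B3LYP-D3(BJ)/def2-SVP in the gas phase. The whole step from left to right comes with a reaction energy that comes to -21.0 kcal/mol in electronic energy between the reactant and the product, each at its lowest located minimum at B3LYP-D3(BJ)/def2-SVP in the gas phase.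

Now the same structures with the dispersion term left off. This single point yields a barrier of 23.2 kcal/mol in electronic energy above the reactant at its lowest located minimum at B3LYP/def2-SVP//B3LYP-D3(BJ)/def2-SVP in the gas phase. For the whole step it yields a reaction energy that comes to -21.1 kcal/mol in electronic energy between the reactant and the product, each at its lowest located minimum at B3LYP/def2-SVP//B3LYP-D3(BJ)/def2-SVP in the gas phase. At B3LYP-D3(BJ)/def2-SVP, in electronic energy, the D3(BJ) dispersion term moves the barrier, counted from the reactant at its lowest located minimum, by 0.6 kcal/mol: the two values count as about the same.

The last single point changes functional and basis set in one go. Here the calculation arrives at a barrier of 22.9 kcal/mol in electronic energy above the reactant at its lowest located minimum at PBE0-D3(BJ)/def2-TZVP//B3LYP-D3(BJ)/def2-SVP in the gas phase. Beside it stands a reaction energy that comes to -22.9 kcal/mol in electronic energy between the reactant and the product, each at its lowest located minimum at PBE0-D3(BJ)/def2-TZVP//B3LYP-D3(BJ)/def2-SVP in the gas phase. With B3LYP-D3(BJ)/def2-SVP as the reference, PBE0-D3(BJ)/def2-TZVP//B3LYP-D3(BJ)/def2-SVP moves the barrier, counted from the reactant at its lowest located minimum, by no more than 0.3 kcal/mol, in electronic energy in the gas phase: the two values count as about the same.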